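The forecaster saw the structures, the bonds that change, the level and the medium, and it saw no number from the calculation. The drawing it worked from is this: `C[N+:5](C)([CH2:3][CH3:1])[CH-:7][c:6]1c(F)c(F)c(F)c(F)c1F>>[CH2:1]=[CH2:3].C[N:5](C)[CH2:7][c:6]1c(F)c(F)c(F)c(F)c1F`. As drawn, from left to right, this step is an alpha',beta elimination of a free ammonium ylide over five centres, the ylide carbon taking the beta hydrogen, giving an alkene and a tertiary amine.

Read the left side atom by atom. N5 carries the positive charge, two methyl groups, the ethyl group and the ylide carbon C7. C7 carries the negative charge and the pentafluorophenyl ring, joined through C6. In the ethyl group C3 is bonded to N5, and C1 is the end carbon that holds H1. On the right side the former H1 stands on C7, and C1-C3 rises to a double bond in ethylene. As drawn, H1-C7 forms, while H1-C1 and C3-N5 break. N5 ends as the neutral nitrogen of a tertiary amine, and C7 ends as a plain methylene carrying the ring. Both formal charges are gone on the right side. The two methyl groups stay on N5, and the ring keeps all five fluorines.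

The forecaster reasoned that the ring on C7 would spread the negative charge and make C7 a weak base. The forecaster concluded that pulling H1 off C1 with such a stabilised base would have to be paid for in the barrier. The forecaster argued that the positive nitrogen would make a good leaving group and that the new double bond would bring no extra penalty. The departure of the ammonium group was thought to be the driving part of the step, and C3-N5 should be clearly stretched at the transition state. H1 was expected to stand between C1 and C7, a little closer to C1 because the weakly basic C7 should delay the transfer. The forecaster pictured breaking and forming as about equally advanced, and it concluded that the transition state would lie in the middle of the path.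

The height of the step comes next. Barriers are counted from the minimum at the reactant end of the path; unless something else is named they are given in electronic energy, in the gas phase, at ωB97X-D/def2-TZVP//B3LYP-D3(BJ)/def2-SVP. The calculation gives a barrier in electronic energy above the minimum at the reactant end of the path at ωB97X-D/def2-TZVP//B3LYP-D3(BJ)/def2-SVP in the gas phase that comes to 18.9 kcal/mol. The blind forecast of 28.0 kcal/mol for the barrier in electronic energy above the minimum at the reactant end of the path at ωB97X-D/def2-TZVP//B3LYP-D3(BJ)/def2-SVP in the gas phase lies 9.1 kcal/mol over the calculated value. For the step as a whole there is a reaction energy of -27.7 kcal/mol in electronic energy between the minima at the two ends of the path at ωB97X-D/def2-TZVP//B3LYP-D3(BJ)/def2-SVP in the gas phase.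

Now the geometry, beginning with the bond to the nitrogen. The optimised ylide has a C3-N5 distance of 1.54 Å at the reactant end of the path, and the saddle point has a C3-N5 distance of 2.18 Å at the transition state. The forecast of 2.10 Å for C3-N5 is 0.08 Å shorter than the calculated value and counts as a hit.

The hydrogen on its way across begins with an H1-C1 distance of 1.10 Å at the reactant end of the path, and the saddle point has an H1-C1 distance of 1.24 Å at the transition state. On the receiving side the new bond ends with an H1-C7 distance of 1.10 Å at the product end of the path, and the saddle point has an H1-C7 distance of 1.63 Å at the transition state. The forecast of 1.40 Å for H1-C7 is 0.23 Å shorter than the calculated value. Seen from the hydrogen itself, H1-C1 at the transition state, 1.24 Å, is shorter than H1-C7, 1.63 Å.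

Now the bonds themselves. Bond orders are Wiberg bond orders in the IAO basis and charges are IAO charges, at B3LYP-D3(BJ)/def2-SVP. The saddle point carries C3-N5 with a bond order of 0.35 at the transition state, H1-C1 with a bond order of 0.64 and H1-C7 with a bond order of 0.28. Beside these stand C1-C3 with a bond order of 1.31 and C7-C6 with a bond order of 1.12.

Charge on the atoms of the breaking carbon-nitrogen bond is worth a glance. At N5 the calculation has a charge of 0.09 e on N5 at the reactant end of the path, next to a charge of -0.05 e on N5 at the transition state. C3 shows a charge of -0.14 e on C3 at the reactant end of the path, next to a charge of -0.25 e on C3 at the transition state.

What does the path look like as a whole? The path has a single stage. Along the path C3-N5 changes before H1-C1, and along the path H1-C1 and H1-C7 change together.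

How far has each bond come at the saddle point? C3-N5 has covered 61% of the way to its product bond order at the transition state. H1-C1 has covered 33% of the way to its product bond order. H1-C7 has covered 30% of the way to its product bond order. Against the forecaster's picture of about equal progress, the breaking of C3-N5 is further advanced than the forming of H1-C7. The optimised path assigns the step a synchronicity of 0.76 at the transition state. The three forming and breaking bonds have made 41% of their change in bond order on average at the transition state. The blind forecast that the transition state would be central holds: this is a central transition state.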